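`C[Si](C)(C)[N:8]=[N+:7]=[N-:5].c1cc([C:2]#[CH:4])ccn1`

Look at the one thing that changes between these two reactions: the group on N8 of the azide. In one it is trimethylsilyl, in the other cyanomethyl, and every other atom stays as drawn. Here is the trimethylsilyl reaction, `C[Si](C)(C)[N:8]=[N+:7]=[N-:5].c1cc([C:2]#[CH:4])ccn1>>C[Si](C)(C)[n:8]1[n:7][n:5][c:2](-c2ccncc2)[cH:4]1`, and here is the cyanomethyl reaction, `N#CC[N:8]=[N+:7]=[N-:5].c1cc([C:2]#[CH:4])ccn1>>N#CC[n:8]1[n:7][n:5][c:2](-c2ccncc2)[cH:4]1`. Both azides meet the same alkyne, `[CH:4]#[C:2]c1ccncc1`. C2 carries the pyridine ring and C4 carries a hydrogen.

Where does the changed group sit? Directly on a reacting atom. N8 is where the new bond N8-C4 forms. At the other end of the azide chain, the new bond N5-C2 forms. Two bonds form, and a ring of five atoms closes through N8, N7, N5, C2 and C4.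

So you have some questions to put. How high is the barrier in each member? Does the bond at the changed nitrogen come along differently from the one at N5? Where does each step end?

Begin with the barrier, and with the setting for every energy here: the setting, unless another is named: electronic energy, ωB97M-V/def2-TZVP//B3LYP-D3(BJ)/def2-SVP, the gas phase, with a barrier measured from the separated molecules. In the calculation, from the cyanomethyl member to the trimethylsilyl member the barrier in electronic energy above the separated molecules at ωB97M-V/def2-TZVP//B3LYP-D3(BJ)/def2-SVP in the gas phase goes up by 2.2 kcal/mol, from 19.5 kcal/mol to 21.7 kcal/mol.

Now go to the transition states, and take the bond that carries the changed group on its nitrogen, N8-C4, then set N5-C2 beside it. You need a scale for that, and here it is: the bond orders are of Wiberg's kind, in the IAO basis, at B3LYP-D3(BJ)/def2-SVP. What do you see in the cyanomethyl member? N8-C4 and N5-C2 are about equally far along at the transition state of the cyanomethyl member. And in the trimethylsilyl member? N8-C4 and N5-C2 are about equally far along at the transition state of the trimethylsilyl member. Put the two members side by side, and the two members are about the same in the mean share of their change in bond order that the two forming bonds have made, the share of its change in bond order that N8-C4 has made, the share of its change in bond order that N5-C2 has made and the synchronicity, all at the transition state.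

Where on the path does the saddle point stand? The transition state is early in both members.

Where does each step end? As computed, the reaction energy in electronic energy between the separate, relaxed molecules of the two sides at ωB97M-V/def2-TZVP//B3LYP-D3(BJ)/def2-SVP in the gas phase for the cyanomethyl member, -74.5 kcal/mol, is lower than that for the trimethylsilyl member, -69.3 kcal/mol.

Now return to the barrier, and set this beside the values you met at the start: the barrier in electronic energy above the separated molecules at B3LYP-D3(BJ)/def2-SVP in the gas phase for the trimethylsilyl member, 16.5 kcal/mol, is higher than that for the cyanomethyl member, 14.1 kcal/mol.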